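For `O=C(C(F)(F)F)[C:4]#[C:9][CH2:8][O:5][CH:2]=[CH2:1]>>O=C(C(F)(F)F)[C:4]([CH2:1][CH:2]=[O:5])=[C:9]=[CH2:8]`, the bond to be made is C1-C4 and the bond to be broken is O5-C8. The step drawn here, read from left to right, is a propargyl Claisen-type [3,3]-sigmatropic rearrangement to an allene. The reactant is an open chain, and its reacting atoms run C1, C2, O5, C8, C9, C4 in that order. O5 carries a vinyl group: C1 is the methylene end of that group's carbon-carbon double bond, and C2, with one hydrogen, is the carbon bonded to O5. O5 is also bonded to C8, a methylene carbon attached to C9, and C9 and C4 share a triple bond. C4 bears a ketone carbonyl whose carbon also holds a trifluoromethyl group. The product is an open-chain allene with two carbonyl groups. The new C1-C4 bond puts a two-carbon aldehyde arm on C4, with C1 as the methylene of that arm and C2 as the aldehyde carbon. C2-O5 rises to a double bond, the aldehyde carbonyl, and C1-C2 drops to a single bond. C8-C9 rises to a double bond, and C9-C4 goes from a triple bond to a double bond. C9 is the middle carbon of the allene, and C8 is its methylene end. The comparison is of electronic energies in the gas phase; by reaction energy is meant the difference between the reactant and the product, each at its lowest located minimum; one set of geometries, optimised at B3LYP-D3(BJ)/def2-SVP, serves both levels. This step's reaction energy is -24.2 kcal/mol at M06-2X/def2-TZVP and -27.1 kcal/mol at ωB97M-V/def2-TZVP; the shift is -2.9 kcal/mol. For this class (197 counted steps), the median shift is -3.1 kcal/mol, with eight of ten between -3.8 kcal/mol and -2.7 kcal/mol; this step is among those counted and lies inside that span. Given a further step of the class, its reaction energy at M06-2X/def2-TZVP less 3.1 kcal/mol stands for the one at ωB97M-V/def2-TZVP, allowing 0.7 kcal/mol (how far the span above reaches from its median); the margin tells how well the one level can stand in for the other in this class, not how accurate either is. Applied to this step, the rule turns -24.2 kcal/mol into -27.3 kcal/mol (less 3.1 kcal/mol), where ωB97M-V/def2-TZVP gives -27.1 kcal/mol; the difference, 0.2 kcal/mol, is inside the margin.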